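In `C/[N:9]=[CH:7]/[N-:8][N+:6]#[C:4]c1cccnc1>>C[n:9]1[cH:7][n:8][n:6][c:4]1-c1cccnc1` one bond has to be made, C4-N9, and no bond has to be broken outright. The step drawn here, read from left to right, is a ring closure of an N-imidoyl nitrile imine to a 4H-1,2,4-triazole. The reactant is an open chain. N9 carries a methyl group and is double-bonded to C7, which bears one hydrogen. C7 is joined by a single bond to N8, which has the formal negative charge. N8 is bonded to N6, which has the formal positive charge, and N6 is triple-bonded to C4. On its other side, C4 bears a pyridine ring, attached through a ring carbon that stands one carbon away from the ring nitrogen. In the product, written with localised bonds, the new bond C4-N9 closes a five-membered ring of N9, C7, N8, N6 and C4. C7-N9 drops to a single bond, N8-C7 rises to a double bond, and C4-N6 is a double bond where the reactant has a triple bond. The formal charges are gone, and in the ring N9 bears the methyl group, C7 its hydrogen and C4 the pyridine ring. Gas phase, electronic energies, barriers from the reactant at its lowest located minimum; the geometries come from B3LYP-D3(BJ)/def2-SVP. This step's barrier reads 5.8 kcal/mol at B3LYP-D3(BJ)/def2-SVP and 4.8 kcal/mol at ωB97M-V/def2-TZVP, a move by -1.0 kcal/mol. Computed alike, 65 steps of its class show a median move of -1.1 kcal/mol; the middle eight tenths reach from -1.8 kcal/mol to -0.8 kcal/mol: this step lies inside that span. Take what B3LYP-D3(BJ)/def2-SVP gives for the barrier of a next step computed alike, add the class's median, and the result estimates the ωB97M-V/def2-TZVP barrier within an allowance of 0.7 kcal/mol: among the steps counted the allowance covered eight of ten or more. This step's own barriers, 5.8 kcal/mol at B3LYP-D3(BJ)/def2-SVP and 4.8 kcal/mol at ωB97M-V/def2-TZVP, differ by 1.0 kcal/mol; with the median added the sum reads 4.7 kcal/mol and misses by 0.1 kcal/mol: within the allowance. This step is one of the 65 steps counted.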